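A: Read the drawn reactant `C[C@H]1[NH:8][C@H:4]1[C@H:6]1C[NH:3]1` before anything else. Two three-membered rings, each holding one nitrogen, are joined through ring carbons C4 and C6. N8 bears H8 and sits next to C4. N3 bears H3 and sits next to C6. The ring of N8 also carries a methyl group on its other carbon, while the ring of N3 has a plain methylene there.

B: And the products?

A: Three fragments: `C[C@@H]1[CH:4]=[N:8]1`, `[CH:6]1=[N:3]C1` and `[H][H]`. C4-C6 breaks. N8-H8 breaks, and N3-H3 breaks as well. H8-H3 forms. In the drawing N8-C4 rises to a double bond, and C6-N3 rises to a double bond too. The reacting atoms H8, N8, C4, C6, N3 and H3 make a ring of six atoms at the transition state.

B: What would one expect from the structures alone?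

A: The forecaster reasoned that such a cyclic shift of six electrons could pass through a single transition state in one continuous stage. It reasoned that three sigma bonds would be given up for one sigma bond and two pi bonds. The forecaster thought the new double bonds inside three-membered rings would add to the cost, so it expected a very costly climb. A transition state lying late was expected, with the central carbon-carbon bond stretched and the two hydrogens largely joined.

B: Did it treat the two nitrogen-hydrogen bonds alike?

A: The forecaster argued that the methyl group should help its own ring to support the charge separation of hydrogen release. It therefore expected N8-H8 to loosen ahead of N3-H3.

B: Then walk the path. Conventions, please.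

A: Throughout, energies are given in electronic energy at B3LYP-D3(BJ)/def2-SVP in the gas phase, unless something else is named, and a barrier is counted from the minimum at the reactant end of the path. Also, bond orders are Wiberg bond orders in the IAO basis.

B: Where do the two hydrogens stand relative to their nitrogens and to each other on the way up?

A: The calculation gives a point for that: at 25% of the stretch of the path in which the bonds change the electronic energy at B3LYP-D3(BJ)/def2-SVP in the gas phase is 75.8 kcal/mol above the minimum at the reactant end of the path, with H8-H3 at 1.21 Å (bond order 0.17), N8-H8 at 1.29 Å (0.70), C4-C6 at 2.05 Å (0.69), N3-H3 at 1.27 Å (0.71).

B: On the sequence of the two nitrogen-hydrogen bonds?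

A: Here the blind forecast that N8-H8 would change before N3-H3 along the path does not hold: along the path N8-H8 and N3-H3 change together.

B: And where does the top lie?

A: According to the calculation, the transition state comes at 52% of the stretch of the path in which the bonds change. On its character, the blind forecast that the transition state would be late holds: judged by how far the bond changes have come, the transition state is late.

B: How high is the top?

A: The calculation gives a barrier of 97.6 kcal/mol in electronic energy above the minimum at the reactant end of the path at B3LYP-D3(BJ)/def2-SVP in the gas phase. On the same geometries it gives a barrier of 106.5 kcal/mol in electronic energy above the minimum at the reactant end of the path at ωB97M-V/def2-TZVP//B3LYP-D3(BJ)/def2-SVP in the gas phase.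

B: And the forecaster's figure?

A: On that, the blind forecast of 65.0 kcal/mol for the barrier in electronic energy above the minimum at the reactant end of the path at B3LYP-D3(BJ)/def2-SVP in the gas phase came out 32.6 kcal/mol too low.

B: Beyond the top, look at what remains between C4 and C6 and between each nitrogen and its former hydrogen.

A: Near the product end, at 96% of the stretch of the path in which the bonds change the electronic energy at B3LYP-D3(BJ)/def2-SVP in the gas phase is 87.6 kcal/mol above the minimum at the reactant end of the path, with H8-H3 at 0.77 Å (bond order 0.92), N8-H8 at 2.01 Å (0.05), C4-C6 at 2.37 Å (0.08), N3-H3 at 2.02 Å (0.04).

B: And the course as a whole?

A: On that question, the blind forecast that the path would run in one stage holds: along the path the bonds change in one stage.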